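Begin at the reactant end of the path, before any bond has started to change, with the step as drawn: `N#CCC[C@:6]1([Cl:3])[N:8]=[N:9]1>>N#CCC[C:6][Cl:3].[N:8]#[N:9]`. The step drawn here, read from left to right, is a loss of dinitrogen from a diazirine to a carbene. The reactant `N#CCC[C:6]1([Cl:3])[N:8]=[N:9]1` is a ring of three atoms, one carbon and two nitrogens, and a double bond joins the two nitrogens. C6 is the ring carbon, and N8 and N9 are the ring nitrogens, each bonded to C6 and to the other nitrogen. Outside the ring, C6 carries two substituents. One is the chlorine atom Cl3, bonded directly to C6. The other is a chain of two methylene groups that ends in a cyano group. The methylene carbon next to C6 is bonded to the second methylene carbon, and that one carries the cyano group; the cyano group has no bond to any ring atom. Neither nitrogen of the ring bears a substituent, and C6 bears no hydrogen. No formal charge is drawn on any atom, on either side of the arrow. The drawing fixes the two ends of the step and leaves open what happens between them.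

Two bonds break, C6-N8 and C6-N9. Both are bonds of the ring, and both run from C6, the one ring atom that stays with the chain. No bond forms between atoms that are apart in the reactant. N8 and N9 stay bonded to each other and leave as `[N:8]#[N:9]`, one molecule of dinitrogen. N8-N9 is drawn double in the ring and triple in that product. The other product is the carbene `N#CCC[C:6][Cl:3]`. Its C6 has two neighbours, Cl3 and the methylene carbon, and it keeps the chain with the cyano group. C6-Cl3 is drawn single on both sides of the arrow, and the bonds of the chain are drawn alike on both sides as well. One molecule stands on the left and two on the right.

Counted from the minimum at the reactant end of the path, the energies are electronic, at B3LYP-D3(BJ)/def2-SVP in the gas phase; how far a bond has come is measured by the share made of its change in Wiberg bond order from end to end of the path. 33.4 kcal/mol up to the saddle point, +11.7 kcal/mol from end to end of the path. The saddle point in numbers: C6-N8 1.76 Å (bond order 0.63) and C6-N9 2.07 Å (bond order 0.50). The 54 steps of its class, computed alike, have a median of 37% for how far the two breaking bonds have come at the saddle point, and eight of ten lie between 31% and 42%; here it is 41% on the mean: this step lies at the upper edge of that span, within a point of its end. Halved at the median of their reaction energies, +2.2 kcal/mol, these steps show a median of 35% at the saddle points of the half with the lower reaction energies and of 41% in the other half: in this class the bonds have come less far at the saddle points of the steps with the lower reaction energies; this step is of the half with the higher reaction energies. Its class beside two others computed alike, in the order of their median reaction energies; each gives that median and the median of how far the bonds have come at the saddle points: a hydroboration of an alkyne by a free monomeric borane, boron and hydrogen adding to one side over four centres, 52 steps: -48.6 kcal/mol, 28%; a 1,3-dipolar cycloaddition of a nitrile oxide to an imine, 35 steps: -33.2 kcal/mol, 24%; this step's class, 54 steps: +2.2 kcal/mol, 37%. Within 6 points of the median of this step's class: there lie eight of ten or more of its steps, and so much a next step of the class has to allow for; less far the lower that next step's reaction energy. At the more reliable ωB97M-V/def2-TZVP the median reaction energy for this step's class would be about -3 kcal/mol in place of +2.2 kcal/mol, so over half of the steps counted for it are downhill, not uphill.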